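The bonds to be made and broken in `C/[CH:5]=[CH:4]/[CH2:6][SiH2:8]C1CC1>>C[C@H:5]([CH:4]=[CH2:6])[SiH2:8]C1CC1` both end at Si8: Si8-C6 breaks and Si8-C5 forms. The reactant is a silane in which Si8 carries two hydrogens, a cyclopropyl group, whose three carbons form a ring, and the methylene carbon C6. C6 is joined to C4, and C4 is the inner carbon of a double bond to C5; C4 and C5 each bear one hydrogen. C5 carries a methyl group, drawn trans to C6 across that double bond. With Si8 moved from C6 to C5, C4-C5 drops to a single bond and C6-C4 rises to a double bond. The new double bond is terminal, with C6 as a methylene end. C5 now bears Si8, the methyl group, one hydrogen and C4, and is a stereocentre, drawn with a single configuration. For this reaction's class there is a card (a summary in numbers, counted over reactions of one class), made from 41 reactions that we computed ourselves; as drawn, each is a 1,3-silyl shift of an allylsilane; they all start from an (E)-crotylsilane with two hydrogens and one further group on silicon, an allylsilane with an (E) group at position 3 and three hydrogens, or two methyl groups and one hydrogen on silicon, or an allylsilane with a (Z) group at position 3 and three hydrogens on silicon. The level is ωB97M-V/def2-TZVP//B3LYP-D3(BJ)/def2-SVP in the gas phase, the energies are electronic, and a barrier counts from the minimum at the reactant end of the path. The card's barriers: median 48.6 kcal/mol; eight in ten from 42.7 kcal/mol to 51.5 kcal/mol. For a member left out, the estimate by the others' median lies 2.6 kcal/mol from its calculated barrier on the mean; it comes within two kcal/mol for 54% of the members. This reaction's own estimate, made without it, is 48.6 kcal/mol. Computed, this reaction's barrier comes to 45.4 kcal/mol. The range of eight in ten of the card's barriers has this one inside it. The estimate came out 3.2 kcal/mol too high, a miss larger than the card's mean error of 2.6 kcal/mol. At the saddle point, the card has Si8-C5 between 2.31 Å and 2.41 Å in eight of ten reactions and estimates 2.35 Å; calculated: 2.31 Å; the card has Si8-C6 between 2.32 Å and 2.46 Å in eight of ten reactions and estimates 2.35 Å; calculated: 2.33 Å.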